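`[Pd:4](<-[C:1]1N(C)C(C)=C(N1C)C)([Br:5])[C@@H:2]([CH2:6]c1ccc(CNS(=O)(=O)c2ccc(cc2)[N+](=O)[O-])s1)C(OC)=O`

Your organic partner is the C2-C6 fragment, with a methyl ester on C2 and a thiophene ring on C6, and it sits on Pd4 through C2. The thiophene also carries a methylene arm that ends in a sulfonamide with a nitrophenyl ring. Here is the step: `[Pd:4](<-[C:1]1N(C)C(C)=C(N1C)C)([Br:5])[C@@H:2]([CH2:6]c1ccc(CNS(=O)(=O)c2ccc(cc2)[N+](=O)[O-])s1)C(OC)=O>>[PdH:4]<-1(<-[CH:6](=[CH:2]1C(=O)OC)c1sc(CNS(=O)(c2ccc([N+](=O)[O-])cc2)=O)cc1)([Br:5])<-[C:1]1N(C)C(C)=C(C)N1C`. The step is a beta-hydride elimination at palladium. What else sits on the metal? At the start Pd4 carries a tetramethyl imidazolylidene carbene and bromide. At the start H6 and C6 are held by Pd4 in an agostic contact, which the drawing leaves out. Which bonds change? By the drawing, Pd4-H6 forms, and C6-H6 breaks; C6 joins Pd4 as part of the bound alkene. Behind both geometries and energies stands the neural network potential OrbMol v2.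

The forecaster saw the drawing, the kind of step and a note on the starting form, and no number. The forecaster reasoned that the agostic start had already paid much of the cost of bringing C6-H6 to the metal, leaving only a short slide of H6 from C6 to Pd4 and a small barrier. The carbene, a strong donor opposite C2, seemed likely to weaken the metal-alkyl bond and to make the metal rich enough to push electrons into the forming alkene's empty orbital. Bromide, opposite the agostic site, looked like a comfortable partner for the new hydride. The ester on C2 was judged to cost a little by strengthening the metal-carbon bond while making the product alkene a good acceptor, and the thienyl group was thought to ease the breaking of C6-H6 by conjugating with the new double bond and stabilising the positive charge building at C6. The forecaster placed the product, a square-planar hydride holding the alkene side-on, slightly above the start. From that slightly uphill step the forecaster judged the saddle fairly late, with Pd4-H6 almost at its final length and C6-H6 well stretched.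

Now the calculation. What happens to the breaking bond? C6-H6 is 1.23 Å at the start and 1.66 Å at the saddle. The guess of 1.50 Å for C6-H6 in the transition structure was 0.16 Å too short. And the forming bond? Pd4-H6 is 1.56 Å at the transition state and 1.53 Å at the end. On Pd4-H6 in the transition structure the forecaster named 1.60 Å, which is 0.04 Å too long. Pd4-C6 is 2.26 Å at the start and 2.22 Å in the transition state. At the transition state Pd4-C2 stands at 2.12 Å; it is 2.05 Å at the start and 2.24 Å at the end. C2-C6 runs from 1.48 Å through 1.41 Å at the transition state to 1.37 Å. What do the other ligands do? At the start Pd4-C1 is 2.06 Å, at the saddle point 2.03 Å, at the end 1.99 Å. Pd4-Br5 runs from 2.44 Å through 2.49 Å at the saddle point to 2.55 Å. The angle C1-Pd4-H6 is 91° in the transition structure and 84° at the end.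

Turn now to the energies. OrbMol v2 was fitted to ωB97M-V/def2-TZVPD; a small network taught at that level on like steps corrected its electronic energies. Zero-point energy is not part of the electronic energies, and a hydrogen moves in this step. Barriers count from the starting form, in gas-phase electronic energy. The path opens with a climb of 1.5 kcal/mol to the saddle point. The path was traced from one initial conformer. The guess for the barrier, 5.0 kcal/mol, turned out 3.5 kcal/mol too high. Where does the path end? The second minimum sits 3.4 kcal/mol below the first. On the end minus the start the forecaster said 2.5 kcal/mol, which is 5.9 kcal/mol too high. In one direction, forward or back, the barrier is near the error of the method. How does the alkene sit on the metal? The bound alkene ends with its two groups on opposite sides of the double bond. And the ligands around Pd4? On Pd4, C2 lies opposite C1 at the start and the former H6 opposite Br5 at the end, and no rearranged form was examined. The other steps of the cycle were not computed.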